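Which bonds change when the azide drawn below closes to a ring, how high is the barrier, and where on the path does the transition state lie? The reaction as drawn is `C/[C:1]([N:7]=[N+:5]=[N-:6])=[N:3]\c1ccc(Br)cc1>>C[c:1]1[n:7][n:5][n:6][n:3]1-c1ccc(Br)cc1`.

Start with the groups on the reacting atoms. C1 carries a methyl group, the azide chain through N7, and a double bond to N3. N3 carries a phenyl ring with bromine at the position opposite the nitrogen. The double bond between C1 and N3 is drawn with the methyl group and that phenyl ring on the same side, which leaves the azide chain on the other side from the phenyl ring. The azide chain runs from N7 through N5 to N6, with a formal positive charge on N5 and a formal negative charge on N6. Read from N3 through C1, N7 and N5 to N6, the atoms form an open chain with N3 and N6 at its ends, so joining those two ends closes a ring. The ring in the product is five-membered, and the methyl group and the bromophenyl ring are carried along as substituents.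

As drawn, from left to right, this step is an azide-tetrazole ring closure.

One bond forms: N3-N6, the link between the two ends of the chain. In the drawn product, taken with its ring bonds localised, N3-C1 and N7-N5 drop to single bonds and C1-N7 gains double-bond character.

Three things remain open. How high is the barrier on the way from the chain to the ring? Where does the transition state lie? And how does the new bond between N3 and N6 develop along the path?

For the energies, barriers are counted from the minimum at the reactant end of the path; unless something else is named they are given in electronic energy, in the gas phase, at B3LYP-D3(BJ)/def2-SVP. For the bonds, the bond orders are of Wiberg's kind, in the IAO basis.

The overall form of the path comes with the calculation: the path has a single stage. The climb to the transition state comes out as a barrier in electronic energy above the minimum at the reactant end of the path at B3LYP-D3(BJ)/def2-SVP in the gas phase that comes to 14.3 kcal/mol, set beside a barrier in electronic energy above the minimum at the reactant end of the path at ωB97M-V/def2-TZVP//B3LYP-D3(BJ)/def2-SVP in the gas phase that comes to 15.1 kcal/mol.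

Where on the path does that transition state stand? The transition state lies at 34% of the stretch of the path in which the bonds change. Judged by how far the bond changes have come, the transition state is early.

The pair of atoms to watch next is N3 and N6, the two ends of the chain. 51% into the stretch of the path in which the bonds change, the electronic energy at B3LYP-D3(BJ)/def2-SVP in the gas phase stands at 13.1 kcal/mol above the minimum at the reactant end of the path; N3-N6 is 1.96 Å long (bond order 0.52).

At which place in the stretch has this new bond reached the middle of its change? N3-N6 is half changed at 59% of the stretch of the path in which the bonds change.

Now look at the same pair of atoms again, further along the stretch. 95% into the stretch of the path in which the bonds change, the electronic energy at B3LYP-D3(BJ)/def2-SVP in the gas phase stands at 3.9 kcal/mol below the minimum at the reactant end of the path; N3-N6 is 1.46 Å long (bond order 1.07).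

The point at 95% of that stretch is not the path's end: its energy stands 7.2 kcal/mol above the minimum at the product end of the path. The step as a whole comes with a reaction energy of -11.1 kcal/mol in electronic energy between the minima at the two ends of the path at B3LYP-D3(BJ)/def2-SVP in the gas phase.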